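Which groups sit on the reacting atoms of `C[C:9](=O)[O:5]/[CH:8]=[CH:6]\[CH:4]=[N:7]\c1cccc([N+](=O)[O-])c1>>C[C:9](=O)[N:7](c1cccc([N+](=O)[O-])c1)/[CH:4]=[CH:6]\[CH:8]=[O:5]`? The step drawn here, read from left to right, is a 1,5-shift of an acyl group from oxygen to nitrogen.

What does the acyl group carry? C9 is the carbonyl carbon of an acetyl group. It bears a methyl group and a doubly bonded oxygen, and its third bond runs to O5. The methyl group and the carbonyl oxygen stay on C9 in both structures.

What lies between O5 and N7? O5 is an ester oxygen, bonded to C9 and to C8. C8 carries one hydrogen and is doubly bonded to C6. C6 carries one hydrogen and is singly bonded to C4. C4 carries one hydrogen and is doubly bonded to N7, which makes the end of the chain an imine.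

What sits on N7? In the reactant, N7 has two neighbours: C4 and a carbon of a six-membered phenyl ring. That ring bears a nitro group meta to the carbon bonded to N7. The reactant has no bond between N7 and C9.

Which bonds change? Reactant and product are isomers. N7-C9 forms and O5-C9 breaks, so one bond forms and one breaks. Along the chain, C4-C6 rises to a double bond and C8-O5 rises to a double bond, while N7-C4 drops to a single bond and C6-C8 drops to a single bond.

What is new in the product? N7 is now an amide nitrogen with three carbon neighbours: C9, C4 and the phenyl carbon. O5 is now the aldehyde oxygen on C8.

Electronic energies in the gas phase, barriers from the reactant at its lowest located minimum; both levels on geometries from B3LYP-D3(BJ)/def2-SVP. From B3LYP/def2-SVP to B3LYP-D3(BJ)/def2-SVP this step's barrier goes from 18.8 kcal/mol to 14.1 kcal/mol: by -4.7 kcal/mol. That move has a median of -1.8 kcal/mol in its class (64 steps computed alike) and runs from -4.8 kcal/mol to -0.6 kcal/mol in eight of ten: this step lies inside that span. Add the class's median to a barrier at B3LYP/def2-SVP: in eight of ten or more of these steps the sum lay within 3.0 kcal/mol of the barrier at B3LYP-D3(BJ)/def2-SVP; on a next step of the class allow for as much. For this step the sum is 17.0 kcal/mol and the barrier at B3LYP-D3(BJ)/def2-SVP 14.1 kcal/mol: 2.9 kcal/mol apart, within the allowance.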